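What must be read from the drawing first, in `COC(OC)/C(C)=[C:7]1/[CH2:6][C:5](=O)[O:2]1>>COC(OC)C(C)=[C:7]=[CH2:6].O=[C:5]=[O:2]`? The forecaster reasoned that this four-membered lactone ring would fragment in one motion into carbon dioxide and the allene. The step drawn here, read from left to right, is a loss of carbon dioxide from a 4-alkylidene beta-lactone to an allene.

The drawing itself settles a few things. The ring holds O2, C5, C6 and C7. C5 carries the carbonyl oxygen, C6 is a methylene carbon, and C7 has a double bond to a carbon bearing a methyl group and the dimethyl acetal group. Two ring bonds break, C6-C5 and O2-C7. C5 and O2 leave as carbon dioxide, and C6 and C7 stay in the allene.

The rest was expectation. The forecaster reasoned that two sigma bonds had to stretch before the new pi systems could compensate. It thought the formation of a very stable small molecule would be the gain on the other side. The forecaster argued that the substituent at C7 would stabilise positive character there as O2 departed, which is probably mistaken, since C7 would resemble a vinyl cation and get no help from the alkylidene pi bond. The forecaster concluded that O2-C7 would be the bond to run ahead. The forecaster mistook C6, which is allylic and alpha to the carbonyl, for an unactivated methylene carbon, and so thought C6-C5 should trail a little and still be well extended. It expected the two bonds to be stretched to a similar degree at the transition state, with C6-C5 a bit less. The forecaster pictured that structure as central between reactant and product. The forecaster judged that the stretching cost, the gain and the supposed help at C7 would together fix the barrier.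

Each of those claims needs a number of its own. What has to be known before any stretch can be judged? The starting point comes first, and that means the two ring bonds in the intact lactone. The optimised reactant has C6-C5 measuring 1.53 Å at the reactant end of the path and O2-C7 measuring 1.41 Å.

Now the saddle point, and the carbon-carbon bond. What length does C6-C5 reach there? The optimised structure has C6-C5 measuring 1.78 Å at the transition state. The forecast of 1.95 Å for C6-C5 was 0.17 Å too long.

The same question goes to the carbon-oxygen bond. What length does O2-C7 reach? In the calculation the answer is O2-C7 measuring 2.17 Å. The forecast of 2.10 Å for O2-C7 was 0.07 Å too short, which counts as a hit.

Distance is one measure, and a sceptic wants a second. That second measure is bond order, and its meaning needs stating. Bond orders are Wiberg bond orders in the IAO basis and charges are IAO charges, at B3LYP-D3(BJ)/def2-SVP. How much of each breaking bond remains at the saddle point? The computed values are a bond order of 0.56 for C6-C5 at the transition state and a bond order of 0.19 for O2-C7.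

The two bonds that stay in the fragments deserve the same question. In the products C6-C7 rises to a double bond, and C5-O2 rises to a double bond. What do they look like on the way? The transition state carries a bond order of 1.30 for C6-C7 at the transition state and a bond order of 1.48 for C5-O2.

Where, then, does this structure stand between the two ends of the path? Each breaking bond has to be placed on its own scale. C6-C5 has covered 41% of the way to its product bond order, and O2-C7 has covered 80% of the way to its product bond order. The two bonds are thus stretched less evenly than the forecaster expected, with C6-C5 further behind. On average the two breaking bonds stand at 60% of their change in bond order. The blind forecast that the transition state would be central does not hold: this is a late transition state.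

Only the energies remain to be asked for, and their terms have to be fixed. Barriers are counted from the minimum at the reactant end of the path; unless something else is named they are given in free energy (harmonic, 1 atm), in the gas phase, at M06-2X/def2-TZVP//B3LYP-D3(BJ)/def2-SVP. What is the balance of the whole step? For that the calculation gives a -9.9 kcal/mol reaction energy in free energy (harmonic, 1 atm) between the minima at the two ends of the path at M06-2X/def2-TZVP//B3LYP-D3(BJ)/def2-SVP in the gas phase. And how high is the climb to the saddle point? It comes out as a barrier of 47.5 kcal/mol in free energy (harmonic, 1 atm) above the minimum at the reactant end of the path at M06-2X/def2-TZVP//B3LYP-D3(BJ)/def2-SVP in the gas phase. The blind forecast of 36.0 kcal/mol for the barrier in free energy (harmonic, 1 atm) above the minimum at the reactant end of the path at M06-2X/def2-TZVP//B3LYP-D3(BJ)/def2-SVP in the gas phase was 11.5 kcal/mol too low.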